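Which bonds change when this alkene takes an oxygen from the peracid, and in what order do they change?

Here is the step as drawn: `CCC(=O)/[CH:5]=[CH:6]\C.C[C:9](=[O:8])[O:4][OH:1]>>CCC(=O)[C@@H:5]1[C@H:6](C)[O:1]1.C[C:9]([OH:8])=[O:4]`. On the alkene, C5 carries the carbonyl group of the ketone, and that carbonyl carbon also holds an ethyl group. C6 carries a methyl group. On the peracid, O1 is the outer oxygen of the peroxide unit and bears H1, O4 links O1 to C9, and C9 also holds the double-bonded O8. As drawn, from left to right, this step is an epoxidation of an alkene by a peracid (the Prilezhaev reaction). Three bonds must form, C6-O1, C5-O1 and H1-O8, and two must break, O1-H1 and O1-O4.

Let us first think through what one would expect from these structures alone. The forecaster reasoned that all five bond changes would pass through one transition state with no intermediate. It thought that the acyl group on C5 would draw electron density away from the double bond, and that the barrier would rise for that reason. The forecaster judged that the barrier should be ordinary for a deactivated alkene. It pictured the proton transfer from O1 to O8 as an easy motion closely coupled to the scission of O1-O4; it expected neither to run clearly ahead of the other. The forecaster concluded that a moderately exothermic reaction with long forming carbon-oxygen distances should have an early transition state.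

Now we can walk along the path. The setting, unless another is named: electronic energy, B3LYP-D3(BJ)/def2-SVP, the gas phase, with a barrier measured from the complex of the two partners. The bond orders are of Wiberg's kind, in the IAO basis.

Keep your eye on O1, which has to reach both C5 and C6. 4% of the way along the stretch of the path in which the bonds change, the electronic energy at B3LYP-D3(BJ)/def2-SVP in the gas phase lies 13.9 kcal/mol above the complex of the two partners; C6-O1 measures 2.37 Å (bond order 0.06), C5-O1 measures 2.43 Å (0.05), H1-O8 measures 1.70 Å (0.11), O1-H1 measures 1.00 Å (0.74), O1-O4 measures 1.48 Å (0.91).

Where does the transition state lie? The transition state is reached at 43% of the stretch of the path in which the bonds change. The blind forecast that the transition state would be early holds: at the transition state the several forming and breaking bonds stand, on average, at 30% of their change in bond order; under 40% counts as early and over 60% as late, so it is early; the per cent of the stretch measures something else, the place on the way.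

How high does the path climb? The calculation gives a barrier of 32.3 kcal/mol at ωB97M-V/def2-TZVP//B3LYP-D3(BJ)/def2-SVP in the gas phase, in electronic energy, above the complex of the two partners. Beside it stands a barrier of 24.4 kcal/mol at B3LYP-D3(BJ)/def2-SVP in the gas phase, in electronic energy, above the complex of the two partners. The blind forecast of 15.0 kcal/mol for the barrier in electronic energy above the complex of the two partners at B3LYP-D3(BJ)/def2-SVP in the gas phase was 9.4 kcal/mol too low.

The blind forecast that the path would run in one stage holds: along the path the bonds change in one stage.

And do O1-O4 and H1-O8 change together or one after the other? The forecast that the two bonds would change together along the path does not hold: along the path H1-O8 lags behind O1-O4. On this stretch of the path, O1-O4 reaches half of its change at 44% of the stretch of the path in which the bonds change, while H1-O8 reaches half of its change at 76% of that stretch.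

Now look at H1, which starts on O1 and has to end on O8. 98% of the way along the stretch of the path in which the bonds change, the electronic energy at B3LYP-D3(BJ)/def2-SVP in the gas phase lies 20.3 kcal/mol below the complex of the two partners; C6-O1 measures 1.55 Å (bond order 0.85), C5-O1 measures 1.61 Å (0.84), H1-O8 measures 1.00 Å (0.71), O1-H1 measures 1.60 Å (0.15), O1-O4 measures 2.29 Å (0.03). From the point at 98% of that stretch the energy has 28.7 kcal/mol yet to fall to the minimum at the product end of the path. The step shows a reaction energy of -49.0 kcal/mol at B3LYP-D3(BJ)/def2-SVP in the gas phase, in electronic energy, between the minima at the two ends of the path.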